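Bonds to make and break in `N#CC[N:4]=[N+:7]=[N-:6].CC(=O)N[CH:2]=[CH2:5]>>CC(=O)N[C@H:2]1[N:6]=[N:7][N:4](CC#N)[CH2:5]1`: N4-C5 forms, N6-C2 forms, N4-N7 drops to a single bond, C5-C2 drops to a single bond, and no pair of bonded atoms comes apart. Now the partners, one at a time. `N#CC[N:4]=[N+:7]=[N-:6]` is the azide: a chain of three nitrogens, N4, N7 and N6, with a cyanomethyl group on N4. As drawn, N7 bears the formal plus charge and N6 the formal minus charge. `[CH2:5]=[CH:2]NC(C)=O` is the alkene partner: C2 and C5 share the double bond, C2 carries the amide nitrogen of the acetamide group and one hydrogen, and C5 is the methylene end. The two ends of the azide chain, N4 and N6, each take a carbon, and N7 in the middle takes none. The pairing is C5 with N4 and C2 with N6. So the nitrogen with the cyanomethyl group is bonded to the methylene carbon in the product, and the terminal nitrogen to the carbon with the amide.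

The product `CC(=O)N[C@@H:2]1[CH2:5][N:4](CC#N)[N:7]=[N:6]1` is a five-membered ring, running C2, N6, N7, N4, C5 and back to C2. N6 and N7 are doubly bonded in it, N4 keeps its cyanomethyl group, C5 is a ring methylene, and C2 is a stereocentre that holds the acetamide nitrogen. No atom of the cyano group or the acetyl group carries a label. N4-C5 and N6-C2 belong to the same step, and at its saddle point the reacting atoms N4, N7, N6, C2 and C5 form a ring of five atoms. How high is the barrier of this step?

No structure was relaxed in a solvent: each number there rests on single points at the gas-phase geometries and is set against the gas phase; energies are electronic, at B3LYP-D3(BJ)/def2-SVP, the barrier counted from the complex of the two partners; 0.5 kcal/mol or less counts as about the same. The calculation finds a barrier of 22.4 kcal/mol in the gas phase for this step. In acetonitrile the conductor-like model lowers the barrier by 1.2 kcal/mol and SMD lowers it by 1.8 kcal/mol. C5 is a methylene carbon in the alkene partner and in the ring alike. In toluene the conductor-like model lowers the barrier by 0.6 kcal/mol and SMD lowers it by 1.5 kcal/mol. Of the two solvents in the conductor-like model, acetonitrile gives the lower barrier, by 0.6 kcal/mol. By charge is meant the IAO charge. The labelled atoms are N4, N7 and N6 of the azide chain and C2 and C5 of the vinyl unit; at them N4-C5 and N6-C2 form, and N4-N7 and C5-C2 drop to single bonds. At the transition state the labelled atoms bear 0.30 e less charge, signs aside, than at the reactant end of the path. Of every 100 steps computed alike whose labelled atoms bear over 0.10 e less charge, signs aside, at the transition state, acetonitrile in the conductor-like model lowers the barrier in 31, leaves it about the same in 36 and raises it in 33: this step is one of the 31 with the lower barrier; in SMD acetonitrile lowers this step's barrier.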